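What sits at the reacting atoms in `C[C:1](=[CH2:9])[N-:2][N+:3]#[C:5]C>>C[C:1]1=[N:2][N:3]=[C:5](C)[CH2:9]1`: a methyl group on C1, a second methyl group on C5, two hydrogens on the terminal carbon C9, and the formal charges on the two nitrogens, negative on N2 and positive on N3. The step drawn here, read from left to right, is a 1,5-electrocyclisation of an N-vinyl nitrile imine. Note for later me: read `[CH2:9]=[C:1](C)[N-:2][N+:3]#[C:5]C` as one open chain of five atoms, running C9, C1, N2, N3, C5, with a methyl group on each of C1 and C5. C9 is doubly bonded to C1, and that pair is the vinyl part, attached to N2 through C1. N2 is singly bonded to both its neighbours, C1 and N3. N3 is triply bonded to C5, so N2, N3 and C5 make up the nitrile imine part. The two charges stand on adjacent atoms and cancel, which leaves the molecule neutral overall. The two ends of the chain are C9 and C5, and these are the atoms that join. So C5-C9 forms, and that is the one new bond; nothing breaks and no hydrogen moves. Along the chain the drawn bonds shift: C1-C9 drops to a single bond, N2-C1 rises to a double bond, and C5-N3, drawn triple in the reactant, is drawn double in the product. The product `C[C:1]1=[N:2][N:3]=[C:5](C)[CH2:9]1` is an uncharged five-membered ring of three carbons and two adjacent nitrogens, with C9 as its methylene group, flanked by the two methyl-bearing carbons. The geometries come from B3LYP-D3(BJ)/def2-SVP; the barriers, electronic energies in the gas phase, count from the reactant at its lowest located minimum. The barrier of this step: 17.7 kcal/mol at B3LYP-D3(BJ)/def2-SVP; 16.5 kcal/mol at B3LYP-D3(BJ)/def2-TZVP; the move, -1.2 kcal/mol. Of its class 100 steps are computed alike: for them that move has a median of -1.2 kcal/mol, and eight of ten lie between -1.5 kcal/mol and -0.8 kcal/mol: this step lies inside that span. For a next step of this class computed alike: add the class's median to the barrier at B3LYP-D3(BJ)/def2-SVP and allow for 0.4 kcal/mol: in eight of ten or more of these steps the sum lay that near the barrier at B3LYP-D3(BJ)/def2-TZVP. For this step the sum is 16.5 kcal/mol and the barrier at B3LYP-D3(BJ)/def2-TZVP 16.5 kcal/mol: 0.0 kcal/mol apart, within the allowance; taken as it is, the barrier at B3LYP-D3(BJ)/def2-SVP misses that at B3LYP-D3(BJ)/def2-TZVP by 1.2 kcal/mol; this step is one of the 100 steps counted.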